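Let us begin with what the forecaster could see, and what it could not. It had the two structures on the board, the bonds that change, the level and the medium, and it had no number from the calculation. Here is the step as it was given: `C[C:6](=O)[C@@:4]1(C)[CH:9]=[CH:7][C:1](c2ccco2)=[CH:2]1>>C[C:6](=O)[C@H:2]1[C:4](C)=[CH:9][CH:7]=[C:1]1c1ccco1`.

We read the drawing slowly. The ring of `C[C:6](=O)[C@@:4]1(C)[CH:9]=[CH:7][C:1](c2ccco2)=[CH:2]1` holds five carbons: C4, C9, C7, C1 and C2. C4 is the quaternary carbon, and it carries a methyl group and the acetyl group, whose carbonyl carbon is C6. C1 bears the furan ring. C2 is a ring neighbour of C4 and carries one hydrogen. On the right of the arrow C6-C4 has broken and C6-C2 has formed, which leaves C2 as the saturated ring carbon, with the acetyl group and a hydrogen on it. C4-C9 and C1-C7 are drawn single on the left and double on the right, and C2-C1 and C7-C9 the other way round.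

As drawn, from left to right, this step is a [1,5]-sigmatropic shift of an acyl group around a cyclopentadiene ring.

The forecaster reasoned that this acetyl group should migrate readily. It argued that the carbonyl pi system could accept electron density from the ring during the move. That should give a stabilised, almost bridged transition state. It pictured C6 partly bonded to both C2 and C4 at that point. The methyl group on C4 was thought to help the departure of the acetyl group. The furan ring on C1 should lower the barrier a little. The forecaster inferred a value for the free energy barrier from that stabilised migration. The transition state should be central and close to symmetric. The forecaster reasoned that the forming bond to C2 should be a little longer than the breaking bond to C4, since the product should be the favoured side.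

Now we turn to the calculation, and we start with the bond that C6 leaves. The calculation has a C6-C4 distance of 1.56 Å at the reactant end of the path. The optimised transition state has a C6-C4 distance of 1.90 Å at the transition state. The forecast of 2.16 Å for C6-C4 is 0.26 Å longer than the calculated value.

The incoming bond is next on the board, and the saddle point shows a C6-C2 distance of 1.92 Å. The forecast of 2.28 Å for C6-C2 is 0.36 Å longer than the calculated value. C6-C2 at the transition state, 1.92 Å, and C6-C4, 1.90 Å, are about the same. On the product side we read a C6-C2 distance of 1.54 Å at the product end of the path.

Lengths are one ruler, and we want a second one. A word on the scale we use next: the bond orders are of Wiberg's kind, in the IAO basis and the charges are IAO charges, at B3LYP-D3(BJ)/def2-SVP. The two bonds at C6 stand as C6-C2 with a bond order of 0.42 at the transition state and C6-C4 with a bond order of 0.44. Around the ring we write C4-C9 with a bond order of 1.27 and C1-C7 with a bond order of 1.32. Beside them go C2-C1 with a bond order of 1.30 and C7-C9 with a bond order of 1.49.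

How far have the two bonds at C6 come? C6-C2 has covered 43% of the way to its product bond order, and C6-C4 has covered 52% of the way to its product bond order. On average the two forming and breaking bonds stand at 47% of their change in bond order. On the look of the transition state, the blind forecast that the transition state would be central holds: the transition state is central. Along the path the bonds change in one stage.

That leaves the energies, and we need our convention on the board. Barriers are counted from the reactant at its lowest located minimum; unless something else is named they are given in free energy (low modes after Grimme, 1 atm), in the gas phase, at M06-2X/def2-TZVP//B3LYP-D3(BJ)/def2-SVP. For the step as a whole the calculation has a reaction energy in free energy (low modes after Grimme, 1 atm) between the separate, relaxed molecules of the two sides at M06-2X/def2-TZVP//B3LYP-D3(BJ)/def2-SVP in the gas phase that comes to -5.1 kcal/mol. For the climb to the transition state we arrive at a barrier of 19.2 kcal/mol in free energy (low modes after Grimme, 1 atm) above the reactant at its lowest located minimum at M06-2X/def2-TZVP//B3LYP-D3(BJ)/def2-SVP in the gas phase. The blind forecast of 23.0 kcal/mol for the barrier in free energy (low modes after Grimme, 1 atm) above the reactant at its lowest located minimum at M06-2X/def2-TZVP//B3LYP-D3(BJ)/def2-SVP in the gas phase lies 3.8 kcal/mol over the calculated value.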